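`C#[C:1][C:7](=[O:4])/[C:2](N)=N\C`

The reactant is a ketone whose carbonyl carbon C7, double-bonded to O4, carries two carbon substituents: an ethynyl group attached through C1, and C2, the carbon of an amidine unit that bears an amino group and a double bond to a nitrogen with a methyl group: `C#[C:1][C:7](=[O:4])/[C:2](N)=N\C>>[O+:4]#[C-:7].C#[C:1]/[C:2](N)=N\C`. What changes in this step is this: a carbon-carbon bond forms, two carbon-carbon bonds break and a carbon-oxygen double bond becomes a triple bond; the class of this step holds steps that start from one molecule, taken from two public data sets and computed anew, that share one pattern of such changes with it. Membership goes by the changing bonds and by which of them share an atom, not by what else the molecule bears; the largest member has 10 non-hydrogen atoms. In the reactant C7 is bonded to all three other reacting atoms, C1, C2 and O4, whereas C1 and C2 share no bond. The triple bond of the ethynyl group runs from C1 to an unlabelled terminal carbon with one hydrogen. One molecule gives two: C7-C1 and C2-C7 break, and C7 then bears O4 alone. C7-O4 rises to a triple bond, and the new molecule is carbon monoxide, `[C-:7]#[O+:4]`, drawn with a positive charge on O4 and a negative charge on C7. In the same step C2-C1 forms, and this new bond attaches the ethynyl group directly to C2 in `C#[C:1]/[C:2](N)=N\C`. At the saddle point C1, C2 and C7 form a three-membered ring, and O4 lies outside it. The two barriers told here count from the minimum at the reactant end of the path; in this class one molecule passes through the saddle point; all at B3LYP-D3(BJ)/def2-SVP in the gas phase, the geometries and harmonic frequencies too. The zero-point energy is the vibrational energy left at absolute zero; the saddle point's share less the starting point's is added to the electronic barrier. This step's barrier goes from 80.4 kcal/mol in electronic energy to 77.3 kcal/mol with zero-point energy: by -3.1 kcal/mol. 36 steps of the class are counted: their median correction is -3.2 kcal/mol, and four of five run from -4.1 kcal/mol to -2.7 kcal/mol; this step's correction lies inside that range. To estimate a further step of this class, take 3.2 kcal/mol off its electronic barrier and expect to be within 0.9 kcal/mol, as for at least four in five counted steps. 80.4 kcal/mol less 3.2 kcal/mol leaves 77.2 kcal/mol; computed: 77.3 kcal/mol; the gap, 0.1 kcal/mol, lies inside the margin.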